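`C[O:5][C:9](C)(C)[CH:1](O)[OH:2]`

The question is what barrier this step has in two kinds of calculation on one set of geometries, where it stands among the steps of its class, and what allowance that gives for a next step of the class. C9 carries two methyl groups and the methoxy oxygen O5, and its neighbour C1 carries one hydrogen, the hydroxyl oxygen O2 and a second hydroxyl group, in the step `C[O:5][C:9](C)(C)[CH:1](O)[OH:2]>>C[O:5][CH:1](O)[C:9](C)(C)[OH:2]`. In this step, as in every member of its class, two carbon-oxygen bonds form and two carbon-oxygen bonds break; the members are steps that start from one molecule, all from two public data sets and recomputed here. For the class it counts which bonds change and which of them share an atom, nothing else in the molecule; no member has more than 9 non-hydrogen atoms. The reactant is a geminal diol with an ether oxygen on the adjacent carbon; O5 bears a methyl group and O2 a hydrogen. The two oxygens trade places between the neighbouring carbons: C9-O5 breaks and C1-O2 breaks, and C9-O2 forms and C1-O5 forms. At the saddle point C1, C9, O5 and O2 make up a ring of four atoms. New in the product are the bonds C1-O5 and C9-O2: C1, now a hemiacetal carbon, bears the methoxy group beside its hydroxyl group and hydrogen, and C9, now a tertiary alcohol carbon, bears a hydroxyl group beside its two methyl groups. On geometries from B3LYP-D3(BJ)/def2-SVP throughout: electronic energies in the gas phase, with barriers from the minimum at the reactant end of the path. 89.5 kcal/mol at M06-2X/def2-TZVP, 83.3 kcal/mol at ωB97M-V/def2-TZVP: this step's barrier moves by -6.2 kcal/mol between the two. Among the 127 steps of its class computed alike the median move is -5.4 kcal/mol; between -6.3 kcal/mol and -3.8 kcal/mol lie eight of ten: this step lies inside that span. What carries over to a next step computed alike is the barrier at M06-2X/def2-TZVP plus the class's median, with an allowance of 1.6 kcal/mol, as an estimate of the barrier at ωB97M-V/def2-TZVP: of the steps counted, eight of ten or more bear that out. This step itself: 89.5 kcal/mol at M06-2X/def2-TZVP against 83.3 kcal/mol at ωB97M-V/def2-TZVP, 6.2 kcal/mol apart; with the median added 84.1 kcal/mol, 0.8 kcal/mol apart: within the allowance. This step is one of the 127 steps counted.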